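The first reaction is drawn as `O=C1NC[CH2:11][O:5]1>>[H][H].O=C1NC[C-:11]=[O+:5]1`, and the second reaction as `C[C:6]1([CH:12]=O)C[CH:9]1[CH:8]=O>>C[C:6]1=[CH:9]C1.O=[CH:8][CH:12]=O`.

What goes into the first reaction is one molecule, `O=C1NC[CH2:11][O:5]1`, a cyclic carbamate. Its ring has five atoms: the carbonyl carbon, the nitrogen, two methylene carbons in a row and the ring oxygen. The carbonyl carbon stands between the nitrogen and the ring oxygen and bears the one oxygen outside the ring. Six heavy atoms are drawn, three carbons, one nitrogen and two oxygens. The nitrogen carries one hydrogen and each methylene carbon carries two, which gives five bonds to hydrogen in the drawing. The labels mark one corner of the ring: C11 is the methylene carbon bonded to the ring oxygen O5, and H11a and H11b are the two hydrogens on C11. Four bonds change in this step. C11-H11b breaks, and C11-H11a breaks. H11b-H11a forms, so both hydrogens leave from one and the same carbon, as one molecule of hydrogen. C11-O5 rises to a double bond inside the ring. Three of the four named atoms form a ring at the transition state, and a bond that changes lies outside it. On the right of the arrow stand two species, `[H][H]` and `O=C1NC[C-:11]=[O+:5]1`. The ring itself stays closed, with all six heavy atoms still in one molecule and three hydrogens left on it. C11 goes from four neighbours to two, the neighbouring methylene carbon and O5. New at the end are a hydrogen molecule and a pair of formal charges on the ring: C11 is drawn with a negative charge and O5 with a positive one, whereas the reactant has none. The carbonyl group, the nitrogen with its hydrogen and the other methylene group are drawn unchanged. The level is ωB97M-V/def2-TZVP on geometries from B3LYP-D3(BJ)/def2-SVP in the gas phase throughout; each barrier is counted from the minimum at the reactant end of the path. Zero-point and thermal terms come from a frequency calculation at B3LYP-D3(BJ)/def2-SVP, at 298.15 K. The first reaction's barrier in kcal/mol: electronic energy 93.4; with zero-point energy 86.7; enthalpy 86.8; free energy (harmonic, 1 atm) 86.7; free energy (low modes after Grimme, 1 M) 86.7.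

What goes into the second reaction is also one molecule, `C[C:6]1([CH:12]=O)C[CH:9]1[CH:8]=O`, a cyclopropane that bears two formyl groups. Its ring has three carbons: C6, C9 and a methylene carbon without a label. C6 bears a methyl group and the formyl group whose carbon is C12. C9 bears one hydrogen and the formyl group whose carbon is C8. C6 and C9 are bonded to each other, so the two formyl groups stand on neighbouring ring carbons. Eight heavy atoms are drawn, six carbons and two oxygens, and the three hydrogens of the methyl group, the two of the methylene group, the one on C9 and the one on each formyl carbon make eight bonds to hydrogen. Four bonds change here too. C6-C12 breaks, and C9-C8 breaks, which takes both formyl groups off the ring. C12-C8 forms, which joins the two formyl carbons to each other. C6-C9 rises to a double bond inside the ring. The four labelled carbons are the reacting atoms, and they form a ring of four atoms at the transition state. On the right of the arrow stand `C[C:6]1=[CH:9]C1`, a methylcyclopropene, and `O=CC=O`, the dialdehyde glyoxal. The heavy atoms divide into four carbons in the one and two carbons and two oxygens in the other. C6 goes from four neighbours to three, and so does C9. Every hydrogen stays on the carbon that bore it, and neither side of the arrow carries a formal charge. The second reaction's barrier in kcal/mol: electronic energy 95.5; with zero-point energy 91.8; enthalpy 91.8; free energy (harmonic, 1 atm) 91.9; free energy (low modes after Grimme, 1 M) 92.0.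

Each reaction starts from one molecule on the left of its arrow. From 1 atm to 1 M neither free-energy barrier moves: in each reaction one species becomes one saddle point. What is left of the last step once the standard state is set aside, 0.0 in the first reaction and +0.1 kcal/mol in the second, is the low modes' treatment after Grimme.

In each drawing, one bond forms, two bonds break and one ring bond gains double-bond character. In each, a ring stays closed, and the atoms that leave it do so as one new molecule. The places differ: the two breaking bonds of the first reaction share one carbon, while those of the second reaction sit on two neighbouring ring carbons. The new bond joins two hydrogens in the first reaction and two carbons in the second reaction. The ring of the first reaction has five atoms and holds nitrogen and oxygen; the ring of the second reaction has three atoms, all carbon. Six heavy atoms are drawn in the first reactant and eight in the second. Formal charges appear on the right of the first reaction alone. At the changing bonds of the two drawings, one or more of the bonds that form or break in the first reaction end at a hydrogen atom, in the second reaction none does; both start from one molecule and end as more than one; the two are paired because their electronic barriers lie within 5.0 kcal/mol, their heavy atoms within three, they share no molecule and are not of one class. In electronic energy the second reaction's barrier is the higher by 2.1 kcal/mol, in free energy (low modes after Grimme, 1 M) by 5.3 kcal/mol: the gap has grown by 3.2 kcal/mol. Zero-point energy changes the first reaction's barrier less the second's by -3.0, the step to enthalpy by +0.1, the step to free energy by -0.2 and the last step by -0.1 kcal/mol: -3.2 kcal/mol in all, from -2.1 kcal/mol in electronic energy to -5.3 kcal/mol in free energy (low modes after Grimme, 1 M); a plus raises the first reaction's barrier against the second's. The largest of the four parts is that of zero-point energy; that step leads in 81 of every 100 pairs of this kind (a hydrogen at the changing bonds in one reaction alone; both from one molecule to more than one) drawn as this one is, computed alike, in which one step leads at all. Zero-point energy shifts the first reaction's barrier by -6.7 and the second reaction's by -3.7 kcal/mol; 3.0 kcal/mol lies between the two steps, and the lower one is the first reaction's. C11-H11b sits at the ring methylene carbon bonded to O5. The first reaction has five modes above 2,500 cm-1 in the reactant and three at the saddle point; the second has eight and eight; in both the first count equals the number of bonds to hydrogen atoms; C11-H11b and C11-H11a, the two bonds to hydrogen that break in the first reaction, stand beside two such modes that are missing at its saddle point; the second reaction has no bond to hydrogen that breaks and keeps every such mode. Each drawing holds bonds to hydrogen and everything else: the modes above 2,500 cm-1 move the first reaction's barrier by -8.8 and the second's by -0.4 kcal/mol: the first reaction's part is the lower by 8.4 kcal/mol; all other modes together move the first's by +2.1 and the second's by -3.3 kcal/mol. In the pair at hand, the ring of the first reaction sheds two hydrogens from one carbon: the zero-point step is the lower where a hydrogen is among the atoms whose bonds form or break, as in 82 of 100 pairs of this kind; here every pair of the kind is counted, whichever step leads, and only the two zero-point steps are compared. The modes above 2,500 cm-1 are the stretches of the bonds to hydrogen; in the first reaction the two bonds to hydrogen that break have no such stretch at the saddle point, and these stretches' zero-point energy comes off the barrier; of the 8.4 kcal/mol that the modes above 2,500 cm-1 put between the two zero-point steps, all other modes together take back 5.4 kcal/mol.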